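The reactant side holds two small molecules: a cyanamide whose amine nitrogen bears a methyl group, a hydrogen and the cyano carbon, and a nitrosamine in which an amino group sits on the nitrogen of a nitroso group. The labelled reaction is `C[NH:7][C:6]#N.[O:4]=[N:1][NH2:2]>>C[NH:7][N+:1]([O-:4])([C:6]#N)[NH2:2]`. As drawn, C6-N1 forms, N7-N1 forms and N7-C6 breaks. In the calculation, the reactant end of the path is one complex in which the two partners lie side by side.

In the order reactant end of the path, transition state, product end, the bonds that change have these Wiberg orders (IAO basis, at B3LYP-D3(BJ)/def2-SVP): C6-N1 0.01, 0.91, 0.94; N7-N1 0.00, 0.39, 0.84; N7-C6 1.24, 0.32, 0.02; N1-O4 1.67, 1.42, 1.20; N2-N1 1.35, 1.06, 0.88.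

C6 is the cyano carbon and N7 the methylamino nitrogen to which it is bonded at the start; N1 is the nitroso nitrogen, which in the product carries both of them. These three atoms are the ring of the transition state. In the computed bond orders, among the bonds that form or break the one furthest along at the transition state is C6-N1, which forms, at 97% of its change in bond order; the one least far along is N7-N1, which forms, at 46%.

In e, and once more in the order reactant end of the path, transition state, product end, the labelled atoms bear these IAO charges, at B3LYP-D3(BJ)/def2-SVP: O4 -0.37, -0.39, -0.56; N1 0.13, 0.40, 0.45; C6 0.23, 0.18, 0.20; N7 -0.32, -0.42, -0.33; N2 -0.33, -0.38, -0.46.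

N7 keeps its methyl group and its hydrogen throughout, and in the product it is bonded to N1 in place of the cyano carbon; the largest shift toward negative charge among the labelled atoms on the way to the transition state is N7's: 0.10 e. N1 is drawn neutral in the nitroso group and with a formal positive charge in the product, where it has four neighbours: the oxide oxygen O4, the amino nitrogen N2, C6 and N7. According to the computed charges, among the labelled atoms N1 has become more positive by 0.27 e on the way to the transition state, more than any other. By the transition state about half of the shift in charge on the labelled atoms has taken place. Added up over the changing bonds that end at one atom, the Wiberg orders at the reactant end of the path, at the transition state and at the product end come to: N7 (N7-N1 and N7-C6): 1.24, 0.71, 0.86, lowest at the transition state; N1 (C6-N1, N7-N1, N1-O4 and N2-N1): 3.03, 3.78, 3.86, at the transition state neither lowest nor highest by as much as 0.10.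

For the insertion of the nitroso nitrogen into the bond between the amine nitrogen and the cyano carbon, the computed path has a barrier of 85.9 kcal/mol in electronic energy above the separated molecules at ωB97M-V/def2-TZVP//B3LYP-D3(BJ)/def2-SVP in the gas phase.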